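`[CH:2]#[N+:4][NH-:1].CC(=O)OC[C:7]1=[CH:3]CCCC1>>CC(=O)OC[C@@:7]12CCCC[C@@H:3]1[NH:1][N:4]=[CH:2]2`

`[CH:2]#[N+:4][NH-:1].CCOC(=O)[C:7]1=[CH:3]CCCC1>>CCOC(=O)[C@@:7]12CCCC[C@@H:3]1[NH:1][N:4]=[CH:2]2`

The two reactions drawn here belong to one class: read from left to right, each is a 1,3-dipolar cycloaddition of a nitrile imine to an alkene.

The single change sits on C7 of the alkene: the acetoxymethyl member carries an acetoxymethyl group there, the ethoxycarbonyl member an ethoxycarbonyl group. In the acetoxymethyl member a methylene carbon ties the acetate oxygen to C7; in the ethoxycarbonyl member the ester carbonyl carbon is bonded straight to C7. Each alkene is a cyclohexene, with the C7-C3 double bond in the six-membered ring and one hydrogen on C3. The partner is the same small molecule in both reactions: C2 carries a hydrogen and is triply bonded to N4, which has a formal plus charge, and N1 carries a hydrogen and a formal minus charge. Two bonds form, C2-C7 and N1-C3, and none is drawn as breaking. C7-C3 drops to a single bond, and C2-N4 is drawn as a double bond in the product. C7 is one of the atoms that gains a new bond, and the changed group stands directly on it. Each product has a five-membered ring of C7, C2, N4, N1 and C3, fused to the six-membered ring along C7-C3, with the formal charges gone. C7 now has four carbon neighbours, one of them the group's carbon, and C3 keeps its hydrogen.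

All barriers here come from one level, B3LYP-D3(BJ)/def2-SVP, in the gas phase; two barriers that lie 1.0 kcal/mol or less apart count as too close to call; either member's barrier starts from the separated molecules; both kinds of energy rest on the geometries computed at B3LYP-D3(BJ)/def2-SVP, and the harmonic frequencies are computed there too; zero-point-corrected means that the zero-point energy of the harmonic vibrations is added to the electronic energy.

The acetoxymethyl member comes to a barrier of 5.9 kcal/mol in electronic energy, the ethoxycarbonyl member to one of 4.2 kcal/mol; the ethoxycarbonyl member's is the lower by 1.7 kcal/mol.

The barriers in the zero-point-corrected energy are 7.3 kcal/mol for the acetoxymethyl member and 5.7 kcal/mol for the ethoxycarbonyl member; between the two lies a gap of 1.6 kcal/mol, the ethoxycarbonyl member being the lower.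

From electronic energy to the zero-point-corrected energy the acetoxymethyl member's barrier moves by +1.4 kcal/mol and the ethoxycarbonyl member's by +1.5 kcal/mol; the gap between the two, counted as the ethoxycarbonyl member's barrier less the acetoxymethyl member's, changes from -1.7 kcal/mol to -1.6 kcal/mol, by 0.1 kcal/mol.

Taking the counted pairs of the class together, 51 pairs of 66 reactions, barriers move by 1.4 kcal/mol in the median, gaps by 0.2 kcal/mol, each taken without its sign; in eight of ten pairs the gap moves by 0.3 kcal/mol at most; 34 of the pairs have a gap that is called in electronic energy: in the zero-point-corrected energy the order is kept in 32 of these, turned round in none and too close to call in 2; this pair is one of those counted.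

If a further pair of this class is in question, carry the gap over from electronic energy to the zero-point-corrected energy unchanged and allow 0.3 kcal/mol, which covers eight cases of ten; a single barrier is another matter: its median move, 1.4 kcal/mol, is at least twice the gap's, 0.2 kcal/mol; the 0.3 kcal/mol comes from the spread of the gaps' moves and says nothing of the error of the harmonic treatment.

Here the gap moves by 0.1 kcal/mol, which is within the allowance of 0.3 kcal/mol; and the order stands: the lower barrier is the ethoxycarbonyl member's in electronic energy and in the zero-point-corrected energy.

How often such an estimate holds was counted on some computed cases of the class; for further cases it may hold less often.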